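Read off the drawing, the group of interest in `CC[C:8]#[N+:9][CH2-:5].COc1ccc([C:6]#[CH:7])cc1>>CC[C:8]1=[N:9][CH2:5][C:6](c2ccc(OC)cc2)=[CH:7]1` stands on C6, an atom that gains a bond, while its neighbour C7 carries only hydrogen. That group is 4-methoxyphenyl in `[CH:7]#[C:6]c1ccc(OC)cc1`, and in the second member it is tert-butyl, as in `[CH:7]#[C:6]C(C)(C)C`. The other partner is the same in both: the nitrile ylide `[CH2-:5][N+:9]#[C:8]CC`, with its methylene end C5 and its carbon C8, which bears an ethyl group. Two bonds form, C8-C7 and C5-C6. The product `CCC1=NCC(c2ccc(OC)cc2)=C1` holds a five-membered ring.

The forecaster reasoned that the group on C6 would sit directly at the site of attack by the nucleophilic end of the dipole, though it was probably mistaken in taking C5 for that end, which in a simple nitrile ylide is usually the nitrile carbon, here C8. It reasoned that the aryl ring would conjugate with the triple bond and lower the empty orbital of the alkyne. The methoxy group was thought to counteract this in part. It argued that the tert-butyl group would raise that orbital, and it expected the three methyl groups to obstruct the path of C5 toward C6. The forecaster concluded that the 4-methoxyphenyl alkyne would react through the lower barrier, and it judged that conjugation would outweigh the contribution of the space around C6. It also guessed the size of the gap.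

Energies are given in electronic energy at ωB97M-V/def2-TZVP//B3LYP-D3(BJ)/def2-SVP in the gas phase, unless something else is named, and a barrier is counted from the separated molecules. The blind forecast that the 4-methoxyphenyl member would have the lower barrier holds: the barrier in electronic energy above the separated molecules at ωB97M-V/def2-TZVP//B3LYP-D3(BJ)/def2-SVP in the gas phase for the tert-butyl member, 10.1 kcal/mol, is higher than that for the 4-methoxyphenyl member, 8.8 kcal/mol. On the width of the gap, the blind forecast of 3.0 kcal/mol for the gap by which the 4-methoxyphenyl member would lie below the other, both barriers taken in electronic energy above the separated molecules at ωB97M-V/def2-TZVP//B3LYP-D3(BJ)/def2-SVP in the gas phase, came out 1.7 kcal/mol too large, which counts as a hit. From one member to the other, the barrier in electronic energy above the separated molecules at ωB97M-V/def2-TZVP//B3LYP-D3(BJ)/def2-SVP in the gas phase of the 4-methoxyphenyl member lies 1.3 kcal/mol below that of the tert-butyl member.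

For the two transition states, by bond order is meant the Wiberg bond order in the IAO basis, by charge the IAO charge, at B3LYP-D3(BJ)/def2-SVP. In the calculation, the transition state is early in both members. The two members are about the same in the mean share of their change in bond order that the two forming bonds have made, the charge on C8 and the charge on C6, all at the transition state.

The bond to ask about now is C5-C6, which forms at the atom bearing the varied group, and its partner is C8-C7. At the transition state of the tert-butyl member, C8-C7 and C5-C6 are about equally far along. How evenly the two bonds change is a separate measure: the synchronicity at the transition state of the 4-methoxyphenyl member, 0.88, is smaller than that at the transition state of the tert-butyl member, 0.97.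

The charges on the two outer carbons of the new bonds come now. For C5, the charge on C5 at the transition state of the 4-methoxyphenyl member, -0.24 e, is more positive than that at the transition state of the tert-butyl member, -0.27 e. C7 shows a charge of -0.23 e on C7 at the transition state of the 4-methoxyphenyl member, beside a charge of -0.25 e on C7 at the transition state of the tert-butyl member.

The end of the path is the point to read now: the reaction energy in electronic energy between the separate, relaxed molecules of the two sides at ωB97M-V/def2-TZVP//B3LYP-D3(BJ)/def2-SVP in the gas phase for the tert-butyl member, -96.5 kcal/mol, and that for the 4-methoxyphenyl member, -97.2 kcal/mol, are about the same. One further pair of barriers remains: the barrier in electronic energy above the separated molecules at B3LYP-D3(BJ)/def2-SVP in the gas phase for the tert-butyl member, 7.3 kcal/mol, is higher than that for the 4-methoxyphenyl member, 5.7 kcal/mol.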